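Let us put the reaction on the board: `Br[c:3]1o[cH:9][cH:5][cH:7]1.CC(=O)OC[CH:6]=[O:1]>>CC(=O)OC[C@@H:6]1[C@H:9]2O[C@:3](Br)([CH:7]=[CH:5]2)[O:1]1`. Two bonds have to be made, C9-C6 and C3-O1. C9 and C3 are the two ring carbons next to the ring oxygen, and C3 carries the bromine. C6 and O1 are the carbon and oxygen of the carbonyl group, and C6 carries the acetoxymethyl group. On the way to the product, C6-O1 drops to a single bond, C9-C5 drops to a single bond, C7-C3 drops to a single bond, and C5-C7 rises to a double bond. In the product the old ring oxygen bridges C9 and C3, and a six-membered ring runs through C9, C6, O1, C3, C7 and C5.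

As drawn, from left to right, this step is a hetero-Diels-Alder reaction of a diene with a heterodienophile.

We optimise the saddle point and the minima on both sides at B3LYP-D3(BJ)/def2-SVP, and each further level is a single point on those geometries. At the saddle point the reacting atoms form a ring of six atoms, and the arrangement is endo. How high is this saddle point? Where does the product side lie? And how far do those two numbers differ from level to level?

Unless something else is named, barriers are counted from the separated molecules and given in electronic energy, in the gas phase, at B3LYP-D3(BJ)/def2-SVP. For the climb to the saddle point, the calculation finds a 19.4 kcal/mol barrier at B3LYP-D3(BJ)/def2-SVP in the gas phase, in electronic energy, above the separated molecules. The two sides of the step are separated by a 1.6 kcal/mol reaction energy at B3LYP-D3(BJ)/def2-SVP in the gas phase, in electronic energy, between the separate, relaxed molecules of the two sides.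

Now we take the other levels one at a time, beginning with B3LYP/def2-SVP. What does the saddle point come to here? We have a 26.9 kcal/mol barrier at B3LYP/def2-SVP//B3LYP-D3(BJ)/def2-SVP in the gas phase, in electronic energy, above the separated molecules. In electronic energy in the gas phase, the change from B3LYP-D3(BJ)/def2-SVP to B3LYP/def2-SVP//B3LYP-D3(BJ)/def2-SVP raises the barrier, counted from the separated molecules, by 7.5 kcal/mol. The two sides stand at a 9.1 kcal/mol reaction energy at B3LYP/def2-SVP//B3LYP-D3(BJ)/def2-SVP in the gas phase, in electronic energy, between the separate, relaxed molecules of the two sides.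

The same basis set serves PBE0-D3(BJ)/def2-SVP, our next functional. Here the saddle point stands at a 16.4 kcal/mol barrier at PBE0-D3(BJ)/def2-SVP//B3LYP-D3(BJ)/def2-SVP in the gas phase, in electronic energy, above the separated molecules. In electronic energy in the gas phase, the change from B3LYP-D3(BJ)/def2-SVP to PBE0-D3(BJ)/def2-SVP//B3LYP-D3(BJ)/def2-SVP lowers the barrier, counted from the separated molecules, by 3.0 kcal/mol. For the two sides we write down a -5.5 kcal/mol reaction energy at PBE0-D3(BJ)/def2-SVP//B3LYP-D3(BJ)/def2-SVP in the gas phase, in electronic energy, between the separate, relaxed molecules of the two sides.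

Next we turn to the other basis set, and to B3LYP-D3(BJ)/def2-TZVP. The board now carries a 22.8 kcal/mol barrier at B3LYP-D3(BJ)/def2-TZVP//B3LYP-D3(BJ)/def2-SVP in the gas phase, in electronic energy, above the separated molecules. In electronic energy in the gas phase, the change from B3LYP-D3(BJ)/def2-SVP to B3LYP-D3(BJ)/def2-TZVP//B3LYP-D3(BJ)/def2-SVP raises the barrier, counted from the separated molecules, by 3.4 kcal/mol. Beside it we note a 6.1 kcal/mol reaction energy at B3LYP-D3(BJ)/def2-TZVP//B3LYP-D3(BJ)/def2-SVP in the gas phase, in electronic energy, between the separate, relaxed molecules of the two sides.

That leaves M06-2X/def2-TZVP. The saddle point comes out with a 23.2 kcal/mol barrier at M06-2X/def2-TZVP//B3LYP-D3(BJ)/def2-SVP in the gas phase, in electronic energy, above the separated molecules. In electronic energy in the gas phase, the change from B3LYP-D3(BJ)/def2-SVP to M06-2X/def2-TZVP//B3LYP-D3(BJ)/def2-SVP raises the barrier, counted from the separated molecules, by 3.8 kcal/mol. Our last entry for the two sides is a -0.6 kcal/mol reaction energy at M06-2X/def2-TZVP//B3LYP-D3(BJ)/def2-SVP in the gas phase, in electronic energy, between the separate, relaxed molecules of the two sides.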